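`C/[N:8]=[N+:4](\C)[N-:3]C(=O)C(F)(F)F.COC[CH:1]=[CH2:5]>>COC[C@@H:1]1[N:3](C(=O)C(F)(F)F)[N:4](C)[N:8](C)[CH2:5]1`

`C/[N:8]=[N+:4](\C)[N-:3]C(=O)C(F)(F)F.C1CC1[CH:1]=[CH2:5]>>C[N:8]1[N:4](C)[N:3](C(=O)C(F)(F)F)[C@@H:1](C2CC2)[CH2:5]1`

The pair shown is made of two reactions of a single class: from left to right as drawn, a 1,3-dipolar cycloaddition of an azimine to an alkene each time.

The one change between the two structures is the group on C1 of the alkene: a methoxymethyl group in the methoxymethyl member, a cyclopropyl group in the cyclopropyl member. The left-hand side of each member holds two molecules. One is the azimine, a chain of the three nitrogen atoms N8, N4 and N3, with N8 double-bonded to N4, a methyl group on each of N8 and N4, a trifluoroacetyl group on N3, a formal positive charge on N4 and a formal negative charge on N3. The other is the alkene, with C1 double-bonded to the terminal carbon C5. The right-hand side of each member is a single molecule built around a saturated five-membered ring of three nitrogen atoms and two carbon atoms. Two bonds are new there: N8-C5 and N3-C1. N8-N4 drops to a single bond, and C5-C1 drops to a single bond. The formal charges on N4 and N3 are gone. The varied group is bonded directly to C1 on both sides, and C1 is an atom whose bonds change. In the methoxymethyl member the group's methylene carbon is the atom on C1, with the oxygen and the methyl carbon beyond it; in the cyclopropyl member a ring carbon is the atom on C1, with the other two ring carbons beyond it.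

Which member has the lower, that is the more negative, reaction energy is said only for differences above 1.0 kcal/mol; the same structures, those optimised in the gas phase, are used in both media; for both members the reaction energy is taken between the separate, relaxed molecules of the two sides, right-hand side less left-hand side; neither the kind of energy nor the level changes: each number is an electronic reaction energy at B3LYP-D3(BJ)/def2-SVP.

In the gas phase the reaction energy of the methoxymethyl member is -51.5 kcal/mol and that of the cyclopropyl member -47.2 kcal/mol, so that the methoxymethyl member lies 4.3 kcal/mol lower.

The methoxymethyl member's reaction energy in a conductor-like polarizable continuum model of toluene amounts to -47.3 kcal/mol, the cyclopropyl member's to -43.5 kcal/mol; the methoxymethyl member's reaction energy is the lower of the two, by 3.8 kcal/mol.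

The difference, the cyclopropyl member's reaction energy less the methoxymethyl member's, is itself a reaction energy: that of a formal exchange, the cyclopropyl member's reaction run forwards and the methoxymethyl member's run backwards.

From the gas phase to the conductor-like model of toluene, +4.2 kcal/mol is the shift of the methoxymethyl member's reaction energy and +3.7 kcal/mol that of the cyclopropyl member's; with its sign, the difference is +4.3 kcal/mol before and +3.8 kcal/mol after the change, 0.5 kcal/mol apart.

From 214 reactions of this class 289 pairs were formed and counted: the median sizes are 3.3 kcal/mol for the shift of a reaction energy and 0.5 kcal/mol for the change of a difference; in eight pairs out of ten the change stays at 0.9 kcal/mol or less; 224 pairs can be ranked in the gas phase, and in the conductor-like model of toluene the ranking is unchanged in 207, reversed in none and lost, as too close, in 17; that count includes this pair.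

For a pair of the class that was not counted, the difference in the conductor-like model of toluene can be put equal to the one in the gas phase, a rule that is off by 0.9 kcal/mol or less eight times out of ten; in 207 of the 224 ranked pairs the lower member stays the same; one reaction energy alone shifts by 3.3 kcal/mol in the median, at least double the 0.5 kcal/mol of a difference; the accuracy of the continuum model is not what these counts test.

Carried over unchanged, this pair's difference would be off by 0.5 kcal/mol, within the 0.9 kcal/mol allowed; in the gas phase as in the conductor-like model of toluene, the lower reaction energy belongs to the methoxymethyl member.

How often such an estimate holds was counted on some computed cases of the class; for further cases it may hold less often.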